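`COC(=O)[C:5]1=[C:4](c2ccc(Cl)cc2)[CH2:9][C:2](=O)[O:8][CH2:6]1`

Two bonds have to break, C9-C2 and C6-O8, in the step `COC(=O)[C:5]1=[C:4](c2ccc(Cl)cc2)[CH2:9][C:2](=O)[O:8][CH2:6]1>>COC(=O)[C:5]([C:4](c1ccc(Cl)cc1)=[CH2:9])=[CH2:6].O=[C:2]=[O:8]`. The drawing shows no bond made between atoms that were unbonded; the making happens in bonds already present. C9-C4 rises to a double bond, C5-C6 rises to a double bond and O8-C2 rises to a double bond, while C4-C5 drops to a single bond.

What exactly is being taken apart? The reactant `COC(=O)[C:5]1=[C:4](c2ccc(Cl)cc2)[CH2:9][C:2](=O)[O:8][CH2:6]1` holds a ring of six atoms: C5, C4, C9, C2, O8 and C6. C5 bears the ester group and C4 the chlorophenyl group, and the ring's double bond joins these two carbons. C2 carries a carbonyl oxygen as well as O8, so cutting C9-C2 and C6-O8 frees these three atoms as `O=C=O`. The remainder is the diene `[CH2:6]=[C:5]([C:4](=[CH2:9])c1ccc(Cl)cc1)C(=O)OC`, with C9, C4, C5 and C6 in a chain and both groups still in place.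

The step drawn here, read from left to right, is a retro-hetero-Diels-Alder loss of carbon dioxide from a 3,6-dihydro-2-pyranone to a diene.

Three things have to be known about the ring bonds C9-C2 and C6-O8. How high does the path climb? Where on it does the transition state lie? And do C9-C2 and C6-O8 break together, or one after the other?

Answering these takes a stated convention for every number. Barriers are counted from the minimum at the reactant end of the path; unless something else is named they are given in electronic energy, in the gas phase, at B3LYP-D3(BJ)/def2-SVP. By bond order is meant the Wiberg bond order in the IAO basis, by charge the IAO charge. What has to be known about the two ring bonds is their lengths and bond orders at chosen points of the path, each beside its energy.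

The thing to inspect in the molecule is that pair of ring bonds, one joining two carbons and the other joining carbon to oxygen. At 4% of the stretch of the path in which the bonds change the electronic energy at B3LYP-D3(BJ)/def2-SVP in the gas phase is 13.6 kcal/mol above the minimum at the reactant end of the path, with C9-C2 at 1.53 Å (bond order 0.93), C6-O8 at 1.62 Å (0.83).

The summit is what the first question asks for, and it is the next place to look. The calculation finds there a barrier of 38.7 kcal/mol in electronic energy above the minimum at the reactant end of the path at B3LYP-D3(BJ)/def2-SVP in the gas phase, and right beside it a barrier of 44.4 kcal/mol in electronic energy above the minimum at the reactant end of the path at ωB97M-V/def2-TZVP//B3LYP-D3(BJ)/def2-SVP in the gas phase.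

And its place on the path? The transition state lies at 53% of the stretch of the path in which the bonds change. Judged by how far the bond changes have come, the transition state is central.

The third question needs each bond taken separately. The test for each is the midpoint of its own change. C6-O8 reaches half of its change at 39% of the stretch of the path in which the bonds change, and C9-C2 reaches half of its change at 62% of that stretch. As for the sequence, along the path C6-O8 changes before C9-C2. Does that sequence split the path into separate events? Along the path the bonds change in one stage. And at the saddle point itself? At the transition state, C9-C2 is less advanced than C6-O8.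

Beyond the saddle point, the two ring bonds need checking once more. At 75% of the stretch of the path in which the bonds change the electronic energy at B3LYP-D3(BJ)/def2-SVP in the gas phase is 32.2 kcal/mol above the minimum at the reactant end of the path, with C9-C2 at 2.03 Å (bond order 0.29), C6-O8 at 2.39 Å (0.08).

The point at 75% of that stretch is not the path's end: its energy stands 35.5 kcal/mol above the minimum at the product end of the path. The calculation gives a reaction energy of -3.3 kcal/mol in electronic energy between the minima at the two ends of the path at B3LYP-D3(BJ)/def2-SVP in the gas phase.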